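The bonds to be made in `CC(=O)[N-:2][N+:1](C)=[CH2:5].COC[CH:3]=[CH2:7]>>COC[C@H:3]1[N:2](C(C)=O)[N:1](C)[CH2:5][CH2:7]1` are C5-C7 and N2-C3, and none has to be broken outright.

The step drawn here, read from left to right, is a 1,3-dipolar cycloaddition of an azomethine imine to an alkene.

What is `CC(=O)[N-:2][N+:1](C)=[CH2:5]`? It is the azomethine imine, a chain of C5, N1 and N2 in which C5 is a methylene end doubly bonded to N1. N1 bears the formal positive charge and a methyl group; N2 bears the formal negative charge and an acetyl group.

And what is `COC[CH:3]=[CH2:7]`? It is the alkene, with C3 doubly bonded to C7. C7 is a methylene end; C3 carries one hydrogen and the methoxymethyl group.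

What becomes of the two double bonds? C5-N1 drops to a single bond, and C7-C3 drops to a single bond.

What comes out? The product `COC[C@H:3]1[N:2](C(C)=O)[N:1](C)[CH2:5][CH2:7]1` is a five-membered ring of N1, N2, C3, C7 and C5, with neither formal charge left. C3 is its one stereocentre, drawn with a defined configuration.

One level serves throughout, B3LYP-D3(BJ)/def2-SVP, and the energies are electronic; the structures are the gas-phase ones throughout, and a solvent model is laid on them in single-point calculations; barriers are heights above the separated molecules. This step has a barrier of 3.3 kcal/mol in the gas phase and one of 4.8 kcal/mol in a conductor-like polarizable continuum model of toluene: the change of medium shifts the barrier by +1.5 kcal/mol. Across the 222 steps counted in this class, the median of the shifts is +1.6 kcal/mol, and +0.8 kcal/mol to +2.6 kcal/mol is the span of eight in ten; this step belongs to those counted and lies within that span. With a further step of the class in view, the estimate of the barrier in the conductor-like model of toluene is the value in the gas phase plus 1.6 kcal/mol; the margin on that is 1.0 kcal/mol, the farthest that the span runs from its median; the margin is on the shift alone, not on how true the continuum model is; at 1.0 kcal/mol the margin is over half of the median's 1.6 kcal/mol: the rule says which way the barrier shifts rather than how far. On the present step 3.3 kcal/mol plus 1.6 kcal/mol comes out at 4.9 kcal/mol; computed in the conductor-like model of toluene, the barrier is 4.8 kcal/mol, a distance of 0.1 kcal/mol, inside the margin; without the 1.6 kcal/mol of the rule the gap is 1.5 kcal/mol. With the geometries unchanged, a better level, ωB97M-V/def2-TZVP, gives this step a gas-phase barrier of 10.3 kcal/mol.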